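How far along its path does the saddle point of this step lie, and does this step go with its class?

Start with the ring of atoms in which the bonds change, and read it off the reaction as drawn: `[CH:7]#[N+:4][O-:3].CC[C:9]#[C:2]C(=O)OC>>CC[c:9]1[cH:7][n:4][o:3][c:2]1C(=O)OC`. At the saddle point the reacting atoms C7, N4, O3, C2 and C9 form a ring of five atoms. Three of them belong to `C#[N+][O-]`, and two belong to `CCC#CC(=O)OC`.

Take the molecules in turn. The nitrile oxide is a chain of three heavy atoms: C7 carries one hydrogen and is joined by a triple bond to N4, N4 bears a formal positive charge, and O3, at the other end of the chain, bears a formal negative charge. The alkyne has its triple bond between C9 and C2. The product is `CCc1cnoc1C(=O)OC`, which holds a ring of five atoms as drawn. As drawn, from left to right, this step is a 1,3-dipolar cycloaddition of a nitrile oxide to an alkyne.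

Now take the bonds one at a time. C7-C9 forms: this new carbon-carbon bond joins the end of the nitrile oxide that carries the hydrogen to one carbon of the alkyne. O3-C2 forms: this new carbon-oxygen bond joins the oxygen end of the chain to the other carbon of the alkyne. These are the two bonds that form, and as drawn no bond breaks. C7-N4 is a triple bond on the left of the arrow and a ring bond on the right, and the same is true of C9-C2. N4 and O3 stay joined, now as neighbours inside the ring, and the drawn product shows neither of them with a formal charge. Read around the product, the ring runs C9, C7, N4, O3, C2 and back to C9.

Next, see what the reacting atoms carry. C7 has its hydrogen and nothing else, and it still has that hydrogen in the product. N4 and O3 carry no substituent. C9 bears an ethyl group, attached through its methylene end. C2 bears the methyl ester group, attached through the carbonyl carbon. The alkyne thus has two different groups on its two carbons, and the drawing joins C7 to the carbon with the ethyl group and O3 to the carbon with the ester group. In the product the ethyl group and the ester group stand on neighbouring ring atoms.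

At B3LYP-D3(BJ)/def2-SVP in the gas phase: electronic energies, counted from the complex of the two partners; a bond's progress is the share made of its change in Wiberg bond order between the path's two ends. The step has a barrier of 20.0 kcal/mol and a reaction energy of -74.1 kcal/mol. The saddle point has C7-C9 at 2.14 Å (bond order 0.30) and O3-C2 at 2.47 Å (bond order 0.16). On the mean the two forming bonds have come 19% of their way at the saddle point; the 118 steps of its class computed alike show a median of 18%, eight of ten between 16% and 20%: this step lies at the upper edge of that span, within a point of its end. Cut in two at their median reaction energy, -76.2 kcal/mol, these steps part so: the more downhill half has its saddle points at a median of 17%, the other half at 19%: in this class the bonds have come less far at the saddle points of the more downhill steps; this step is of the less downhill half. Three classes computed alike, in the order of their median reaction energies, each with that median and with the median of how far the bonds have come at its saddle points: this step's class, 118 steps: -76.2 kcal/mol, 18%; a [2+2] cycloaddition of a ketene with an alkene to a cyclobutanone, 53 steps: -28.4 kcal/mol, 41%; a [1,5]-sigmatropic hydrogen shift, 508 steps: -3.4 kcal/mol, 49%. A next step of this step's class has 2 points to allow for around the class's median: eight of ten or more of its steps keep within that; less far the more downhill that next step is.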